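Put yourself in the forecaster's seat, with nothing before you but `C[C@@H]1[N:2]([CH:8]=[O:4])[CH2:6]1` and the three fragments it falls into. The forecaster thought at once that this would be a fragmentation carried through in a single motion. It reasoned that several bonds would have to be given up while only one new bond would be made in return. From that count alone the forecaster expected a very large barrier.

What do the drawn structures ask for? The whole step is `C[C@@H]1[N:2]([CH:8]=[O:4])[CH2:6]1>>[O+:4]#[C-:8].C[C@@H]1[N:2]=[CH:6]1.[H][H]`. A formyl group sits on N2 of a three-membered ring. H8 is the formyl hydrogen on C8, and H6 is a hydrogen on the ring carbon C6. C8-H8 breaks, C6-H6 breaks and N2-C8 breaks, while H6-H8 forms as the bond of dihydrogen. C8 and O4 leave as carbon monoxide, `[C-:8]#[O+:4]`, with C8-O4 rising from a double to a triple bond. What remains of the ring is `C[C@H]1[CH:6]=[N:2]1`, in which C6-N2 rises to a double bond. The reacting atoms H6, H8, C8, N2 and C6 close a ring of five at the transition state.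

How did the forecaster go on from there? It reasoned that the nitrogen of so small a ring would share its lone pair poorly with the formyl group, so that the amide bond should be somewhat cheaper to cut. The forecaster argued that a double bond inside a three-membered ring should make the products costly. It expected the products to lie above the reactant, and it concluded that the transition state should therefore stand on the product side. On that reasoning C6-H6 should be substantially stretched there, and H6-H8 should be close to its final length.

Now to the calculation, geometry first. You start with C6-H6 measuring 1.10 Å at the reactant end of the path and C8-H8 measuring 1.12 Å. At the saddle point the calculation gives 0.89 Å for H6-H8 and 1.68 Å for C8-H8 and 1.61 Å for C6-H6 and 1.94 Å for N2-C8 at the transition state. For the dihydrogen that finally leaves, it gives H6-H8 measuring 0.76 Å at the product end of the path.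

How far has each bond changed? A word on the measures: the bond orders are of Wiberg's kind, in the IAO basis and the charges are IAO charges. The calculation finds that on average the four forming and breaking bonds stand at 66% of their change in bond order at the transition state. As for the shape of the route, the path runs in one stage, and along the path C8-H8 and C6-H6 change together.

How high is the climb? The convention comes before the number: the level is B3LYP-D3(BJ)/def2-SVP in the gas phase and the energies are given in electronic energy, unless something else is named; a barrier is counted from the minimum at the reactant end of the path. The calculation gives a barrier of 84.0 kcal/mol in electronic energy above the minimum at the reactant end of the path at B3LYP-D3(BJ)/def2-SVP in the gas phase. Across the methods, the same saddle point gives a barrier in electronic energy above the minimum at the reactant end of the path in the gas phase of 84.9 kcal/mol at M06-2X/def2-TZVP, 84.4 kcal/mol at ωB97M-V/def2-TZVP and 84.0 kcal/mol at B3LYP-D3(BJ)/def2-SVP. For the step as a whole it gives a reaction energy of 59.2 kcal/mol in electronic energy between the minima at the two ends of the path at B3LYP-D3(BJ)/def2-SVP in the gas phase.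

That leaves the guesses, one at a time. On the height of the climb, the blind forecast of 82.0 kcal/mol for the barrier in electronic energy above the minimum at the reactant end of the path at B3LYP-D3(BJ)/def2-SVP in the gas phase came out 2.0 kcal/mol too low, which counts as a hit. On the place of the saddle point along the route, the blind forecast that the transition state would be late holds: this is a late transition state. On the new bond between the two hydrogens, the blind forecast of 0.95 Å for H6-H8 at the transition state came out 0.06 Å too long, which counts as a hit. On the ring carbon and its hydrogen, the forecast of 1.55 Å for C6-H6 came out 0.06 Å too short, which counts as a hit. For steps of this kind the more reliable ωB97M-V/def2-TZVP puts the reaction energy about 8 kcal/mol lower than B3LYP-D3(BJ)/def2-SVP does, which would make it about +51 kcal/mol for this step.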